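Problem. Take the rearrangement `C[O:3][CH2:2][C@@H:1](O)[O:6]O>>C[O:3][C@@H:1](O)[CH2:2][O:6]O`, in which a methoxy oxygen and a hydroperoxy oxygen swap places across two neighbouring carbons. How high is the barrier, and where does the transition state sit between the two sides? Barriers are counted from the reactant as the data set optimised it on its own; unless something else is named they are given in electronic energy, in the gas phase, at B3LYP-D3/TZVP. The RGD1 data set reports no path followed from this saddle point at a DFT level; it assigned the saddle point to this reaction with a trained classifier; the energies, at B3LYP-D3/TZVP, are the set's own, and the bond orders and charges are ours, at B3LYP-D3(BJ)/def2-SVP on the set's geometries.

Solution. Read the structures before anything else. In the reactant, C1 is the carbon that carries the hydroxyl group and the hydroperoxy oxygen O6. C2 is the methylene carbon next to it and carries the methoxy oxygen O3. In the product the hydroxyl group stays on C1, but O3 now sits on C1 and O6 on C2. So four bonds change: C1-O3 forms, C2-O6 forms, C1-O6 breaks, C2-O3 breaks. The carbon-carbon bond between C1 and C2 is drawn the same on both sides. The reacting atoms C1, C2, O3 and O6 make a ring of four at the saddle point, with each oxygen held between both carbons.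

What do the four contacts look like there? The calculated geometry has 2.01 Å for C1-O3 and 1.95 Å for C2-O6 and 2.15 Å for C1-O6 and 1.85 Å for C2-O3 at the transition state.

How far has each bond changed? A note on definitions for later: the bond orders are of Wiberg's kind, in the IAO basis and the charges are IAO charges, at B3LYP-D3(BJ)/def2-SVP on the data set's geometries. For the two breaking bonds, C1-O6 has made 79% of its change in bond order at the transition state, and C2-O3 has made 54% of its change in bond order. For the two forming bonds, C1-O3 has made 29% of its change in bond order, and C2-O6 has made 37% of its change in bond order. At C1, where one oxygen replaces the other, at the transition state, C1-O3 is less advanced than C1-O6. Between the two breaking bonds, C1-O6 is further along than C2-O3 at the transition state.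

How evenly is the change spread over the four bonds? The calculation gives a synchronicity of 0.77 at the transition state.

Where does charge sit while both oxygens are held between the carbons? The calculation gives C1 with a charge of 0.31 e at the transition state and C2 with a charge of -0.06 e. The oxygens come out as O6 with a charge of -0.41 e and O3 with a charge of -0.51 e.

Where is the saddle point between the two sides? For the bonds as a group, on average the four forming and breaking bonds stand at 50% of their change in bond order, and the saddle point is central.

How high is it? The calculation gives a barrier of 75.4 kcal/mol in electronic energy at B3LYP-D3/TZVP in the gas phase (above the reactant as the data set optimised it on its own).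

Both sides hold the same kinds of bonds, merely attached differently, so what separates them in energy? The calculation gives a reaction energy in electronic energy at B3LYP-D3/TZVP in the gas phase (between the molecules of the two sides, each as the data set optimised it on its own) that comes to 1.5 kcal/mol. For the way back it gives a reverse barrier in electronic energy at B3LYP-D3/TZVP in the gas phase (above the product as the data set optimised it on its own) that comes to 73.9 kcal/mol.

Answer: a barrier of 75.4 kcal/mol in electronic energy at B3LYP-D3/TZVP in the gas phase (above the reactant as the data set optimised it on its own); a central transition state.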